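Exam question: follow the step below from its reactant end to its product end, and state where its transition state lies and how high its barrier stands.

At the reactant end, before any bond has started to change, the two molecules are the nitrile oxide `Br[C:8]#[N+:6][O-:3]` and the alkene `C/[CH:2]=[CH:5]/c1cccc(C(F)(F)F)c1`. In the nitrile oxide, C8 carries the bromine and is drawn with a triple bond to N6; N6 bears a formal positive charge and is joined to O3, which bears a formal negative charge. In the alkene, C2 carries the methyl group and C5 carries the aryl ring, whose trifluoromethyl group stands meta to C5, and C5 and C2 share a double bond.

The right-hand side of the arrow is `C[C@@H:2]1[O:3][N:6]=[C:8](Br)[C@H:5]1c1cccc(C(F)(F)F)c1`, which holds a ring of five atoms: C2, O3, N6, C8 and C5. The bromine remains on C8, the methyl group on C2 and the aryl ring on C5, and C2 and C5 are drawn as stereocentres. As drawn, from left to right, this step is a 1,3-dipolar cycloaddition of a nitrile oxide to an alkene.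

Reading the two sides against each other, each end of the three-atom unit of C8, N6 and O3 gains a new partner: C8 takes C5 and O3 takes C2. Two bonds form, C8-C5 and O3-C2. C5-C2 drops to a single bond, and C8-N6, drawn triple on the left, is drawn double on the right.

Two conventions govern the path. Unless the sentence names something else, read every energy as electronic energy at B3LYP-D3(BJ)/def2-SVP in the gas phase and every barrier as measured from the complex of the two partners. Bond orders are Wiberg bond orders in the IAO basis. Along the path the bonds change in one stage.

The pairs of atoms to watch are C8 with C5 and O3 with C2. 25% of the way along the stretch of the path in which the bonds change, the electronic energy at B3LYP-D3(BJ)/def2-SVP in the gas phase lies 12.9 kcal/mol above the complex of the two partners; C8-C5 measures 2.31 Å (bond order 0.21), O3-C2 measures 2.39 Å (0.17).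

Where does the transition state lie? 29% of the stretch of the path in which the bonds change lies before the transition state.

How far have C8-C5 and O3-C2 changed in bond order at that saddle point? The two forming bonds have made 24% of their change in bond order at the transition state, on average: by that measure (under 40% early, over 60% late) it is early; where it lies on the way, in per cent of the stretch, is another measure.

How high is the barrier? The calculation gives a barrier of 13.0 kcal/mol at B3LYP-D3(BJ)/def2-SVP in the gas phase, in electronic energy, above the complex of the two partners, and beside it a barrier of 15.6 kcal/mol at ωB97M-V/def2-TZVP//B3LYP-D3(BJ)/def2-SVP in the gas phase, in electronic energy, above the complex of the two partners.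

Beyond the saddle point, C8-C5 and O3-C2 are again the bonds to read. 48% of the way along the stretch of the path in which the bonds change, the electronic energy at B3LYP-D3(BJ)/def2-SVP in the gas phase lies 8.9 kcal/mol above the complex of the two partners; C8-C5 measures 2.03 Å (bond order 0.52), O3-C2 measures 2.17 Å (0.40). From the point at 48% of that stretch the energy has 49.2 kcal/mol yet to fall to the minimum at the product end of the path. For the whole step the calculation gives a reaction energy of -40.3 kcal/mol at B3LYP-D3(BJ)/def2-SVP in the gas phase, in electronic energy, between the minima at the two ends of the path. On the same geometries the more reliable ωB97M-V/def2-TZVP gives this step a reaction energy of -50.7 kcal/mol.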